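Two bonds have to be made in `COC(=O)[CH:4]=[N+:2]=[N-:7].COC[CH:1]=[S:8]>>COC[C@@H:1]1[N:7]=[N:2][C@@H:4](C(=O)OC)[S:8]1`: C4-S8 and N7-C1. As drawn, C4-N2 drops to a single bond and S8-C1 drops to a single bond. As drawn, from left to right, this step is a 1,3-dipolar cycloaddition of a diazo compound to a thiocarbonyl group.

In `COC(=O)[CH:4]=[N+:2]=[N-:7]`, C4 carries the ester group and one hydrogen and is joined to N2, the middle nitrogen, which bears the formal positive charge. N7 is the terminal nitrogen and bears the formal negative charge. In `COC[CH:1]=[S:8]`, C1 carries one hydrogen and the methoxymethyl group and is doubly bonded to S8. N2-N7 is drawn double on both sides of the arrow. Every atom on the left reappears on the right, in `COC[C@@H:1]1[N:7]=[N:2][C@@H:4](C(=O)OC)[S:8]1`. The ring of that molecule holds five atoms, and going round it from C1 the sequence is C1, N7, N2, C4, S8, with S8 closing back onto C1. The ester group stays on C4 and the methoxymethyl group stays on C1, and both of these ring carbons are drawn as stereocentres.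

The drawing leaves open where on the path the transition state lies, how high it stands, and whether the two new bonds are made in concert or one after the other. In the calculation, bond orders are Wiberg bond orders in the IAO basis and charges are IAO charges. Throughout, barriers are counted from the complex of the two partners; unless something else is named they are given in electronic energy, in the gas phase, at B3LYP-D3(BJ)/def2-SVP.

The atoms to inspect are C4 and S8, and N7 and C1: at 50% of the stretch of the path in which the bonds change the electronic energy at B3LYP-D3(BJ)/def2-SVP in the gas phase is 9.7 kcal/mol above the complex of the two partners, with C4-S8 at 2.47 Å (bond order 0.31), N7-C1 at 2.17 Å (0.34). Where does the transition state lie? The transition state comes at 51% of the stretch of the path in which the bonds change. How high is the barrier at that saddle point? The calculation arrives at a barrier in electronic energy above the complex of the two partners at B3LYP-D3(BJ)/def2-SVP in the gas phase that comes to 9.7 kcal/mol. Beside it stands a barrier in electronic energy above the complex of the two partners at ωB97M-V/def2-TZVP//B3LYP-D3(BJ)/def2-SVP in the gas phase that comes to 10.9 kcal/mol. How far have the new bonds come at the saddle point? The two forming bonds have made 35% of their change in bond order at the transition state, on average: by that measure (under 40% early, over 60% late) it is early; where it lies on the way, in per cent of the stretch, is another measure. Do C4-S8 and N7-C1 change together, or one after the other? Along the path C4-S8 and N7-C1 change together. Which of the two has come further at the transition state? N7-C1 and C4-S8 are about equally far along at the transition state.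

Then look again at C4 and S8, and at N7 and C1: at 75% of the stretch of the path in which the bonds change the electronic energy at B3LYP-D3(BJ)/def2-SVP in the gas phase is 2.4 kcal/mol above the complex of the two partners, with C4-S8 at 2.20 Å (bond order 0.67), N7-C1 at 1.85 Å (0.69). The point at 75% of that stretch is not the path's end: its energy stands 20.6 kcal/mol above the minimum at the product end of the path. The calculation gives a reaction energy in electronic energy between the minima at the two ends of the path at B3LYP-D3(BJ)/def2-SVP in the gas phase that comes to -18.2 kcal/mol. For steps of this kind the more reliable ωB97M-V/def2-TZVP puts the reaction energy about 8 kcal/mol lower than B3LYP-D3(BJ)/def2-SVP does, which would make it about -26 kcal/mol for this step.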